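Which groups sit on or next to the reacting atoms of `[CH:8]#[N+:4][NH-:1].C[C:2](C)=[CH2:9]>>C[C:2]1(C)[NH:1][N:4]=[CH:8][CH2:9]1`? On the alkene `[CH2:9]=[C:2](C)C`, C2 bears two methyl groups and C9 is a methylene end with two hydrogens. On the nitrile imine `[CH:8]#[N+:4][NH-:1]`, C8 bears one hydrogen and N1 bears one hydrogen, and N4 stands between them, bonded to these two atoms alone. The step drawn here, read from left to right, is a 1,3-dipolar cycloaddition of a nitrile imine to an alkene.

How are the bonds and charges drawn? In the nitrile imine the chain runs C8, N4, N1. C8-N4 is a triple bond and N4-N1 a single bond; N4 carries a formal positive charge and N1 a formal negative charge, and the molecule as a whole is neutral. The alkene carries no formal charges, and its one double bond is C9-C2.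

Which atoms meet? The two ends of the chain meet the two carbons of the double bond. C8 meets the methylene end, and C8-C9 forms. N1 meets the carbon with the methyl groups, and N1-C2 forms. Two bonds form, one between carbons and one between nitrogen and carbon.

What becomes of the multiple bonds? C8-N4 drops to a double bond and C9-C2 drops to a single bond. N4-N1 is drawn single on both sides of the arrow. No hydrogen changes its place.

What is new in the product `C[C:2]1(C)[CH2:9][CH:8]=[N:4][NH:1]1`? It holds a five-membered ring and no formal charges. C2 now bears N1 and C9 beside its two methyl groups, and C9 is a ring methylene.

Electronic energies in the gas phase, barriers from the separated molecules; both levels on geometries from B3LYP-D3(BJ)/def2-SVP. This step's barrier is 11.6 kcal/mol at B3LYP/def2-SVP and 5.9 kcal/mol at B3LYP-D3(BJ)/def2-SVP: it moves by -5.7 kcal/mol. Eight of ten of the 173 steps of its class computed alike show a move between -7.9 kcal/mol and -5.7 kcal/mol, with a median of -6.6 kcal/mol: this step lies at the upper edge of that span. A next step of this class computed alike: its barrier at B3LYP/def2-SVP plus the class's median, give or take 1.3 kcal/mol, is what to expect at B3LYP-D3(BJ)/def2-SVP: it held in eight of ten or more of these steps. For this step the sum is 5.0 kcal/mol and the barrier at B3LYP-D3(BJ)/def2-SVP 5.9 kcal/mol: 0.9 kcal/mol apart, within the allowance; with nothing added the two barriers lie 5.7 kcal/mol apart; this step is itself among the 173 steps counted.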